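`CC(C)(C)[C:9]#[CH:4].C[S:7][OH:6]>>CC(C)(C)/[CH:9]=[CH:4]/[S@:7](C)=[O:6]`

`FC(F)(F)[C:9]#[CH:4].C[S:7][OH:6]>>C[S@@:7](/[CH:4]=[CH:9]/C(F)(F)F)=[O:6]`

The two reactions shown share their class: either one, taken from left to right as drawn, is a syn addition of a sulfenic acid to an alkyne over five centres, giving the vinyl sulfoxide.

One group on C9 is exchanged between the two reactions: the tert-butyl member has a tert-butyl group on that carbon, the trifluoromethyl member a trifluoromethyl group. The left-hand side of each reaction holds two molecules: the terminal alkyne, with C9 and C4 joined by a triple bond, and the sulfenic acid, in which S7 bears a methyl group and O6, and O6 bears H6. The right-hand side holds one molecule, the vinyl sulfoxide. It has two bonds that the left-hand side lacks, C9-H6 and C4-S7, and O6-H6 is gone. C9-C4 is drawn triple on the left-hand side and double on the right-hand side, and S7-O6 goes from single to double. The exchanged group stands directly on C9 on both sides, an atom whose bonds change, and next to C4.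

Neither the kind of energy nor the medium changes: each number is an electronic reaction energy in the gas phase; reactants and products keep the structures optimised at B3LYP-D3(BJ)/def2-SVP, at whichever level their energy is computed; two reaction energies within 1.0 kcal/mol of each other are too close to call; otherwise the more negative one is named as the lower; for both members the reaction energy is taken between the separate, relaxed molecules of the two sides, right-hand side less left-hand side.

At B3LYP/def2-SVP, -19.8 kcal/mol is computed as the reaction energy of the tert-butyl member, -27.2 kcal/mol as that of the trifluoromethyl member, so that the trifluoromethyl member lies 7.4 kcal/mol lower.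

Taken at B3LYP-D3(BJ)/def2-SVP, the reaction energy is -25.9 kcal/mol in the tert-butyl member's case and -32.3 kcal/mol in the trifluoromethyl member's; the difference comes to 6.4 kcal/mol, and the lower value belongs to the trifluoromethyl member.

The trifluoromethyl member's reaction energy less the tert-butyl member's equals the energy of an exchange on paper, in which the trifluoromethyl member's reaction runs forwards and the tert-butyl member's backwards.

On going from B3LYP/def2-SVP to B3LYP-D3(BJ)/def2-SVP the reaction energy of the tert-butyl member shifts by -6.1 kcal/mol, the one of the trifluoromethyl member by -5.1 kcal/mol; with its sign, the difference is -7.4 kcal/mol before and -6.4 kcal/mol after the change, 1.0 kcal/mol apart.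

In this class, where 279 pairs of 200 reactions are counted, the median shift of a reaction energy is 6.6 kcal/mol in size, the median change of a difference 0.4 kcal/mol; eight in ten differences change by 0.9 kcal/mol or less; a lower member is named at B3LYP/def2-SVP in 184 pairs; at B3LYP-D3(BJ)/def2-SVP that member stays lower in 170, gives way in none, and the call is too close in 14; this pair was itself counted for the class.

On a further pair from this class, the difference at B3LYP/def2-SVP is kept as the estimate at B3LYP-D3(BJ)/def2-SVP, with 0.9 kcal/mol either way covering eight cases out of ten; in 170 of the 184 ranked pairs the lower member stays the same; for a single reaction energy the median shift is 6.6 kcal/mol: at least twice a difference's 0.4 kcal/mol; what is measured is the change of level, not the error of either level.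

Held against that rule, this pair's difference changes by 1.0 kcal/mol, outside the rule's 0.9 kcal/mol; the ranking is the same both times: the trifluoromethyl member lies lower at B3LYP/def2-SVP and at B3LYP-D3(BJ)/def2-SVP.

How often such an estimate holds was counted on some computed cases of the class; for further cases it may hold less often.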